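In the diene `F[C:5]([CH:1]=[CH2:4])=[CH2:3]` a fluorine sits on C5, next to the methylene end C3, while C1 next to it leads to the methylene end C4. In the ketone `CC(C)C(=O)[CH:9]=[CH2:7]` C9 carries a carbonyl group with an isopropyl group on it, and C7 is the methylene end. The step as drawn is `F[C:5]([CH:1]=[CH2:4])=[CH2:3].CC(C)C(=O)[CH:9]=[CH2:7]>>CC(C)C(=O)[C@H:9]1[CH2:4][CH:1]=[C:5](F)[CH2:3][CH2:7]1`.

The step drawn here, read from left to right, is a Diels-Alder reaction.

Which bonds change? C4-C9 forms and C3-C7 forms. C1-C5 rises to a double bond. C4-C1 drops to a single bond, C5-C3 drops to a single bond, and C9-C7 drops to a single bond. At the transition state the reacting atoms form a ring of six atoms, on the exo path, with the ketone's carbonyl group s-cis to the reacting C9-C7 double bond.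

What should the energies be? The forecaster reasoned that the carbonyl group would pull electron density out of its alkene. The forecaster thought the fluorine would leave the diene of roughly normal reactivity. The forecaster judged the pair activated but not strongly accelerated. The forecaster reasoned that turning pi bonds into sigma bonds should release much energy. The fluorine on the new alkene should change this only slightly.

How high is the barrier? Here the level is ωB97M-V/def2-TZVP//B3LYP-D3(BJ)/def2-SVP in the gas phase, energies are told in electronic energy and a barrier is measured from the separated molecules, save where something else is named. The climb to the saddle point comes to a barrier of 16.5 kcal/mol in electronic energy above the separated molecules at ωB97M-V/def2-TZVP//B3LYP-D3(BJ)/def2-SVP in the gas phase. The blind forecast of 19.0 kcal/mol for the barrier in electronic energy above the separated molecules at ωB97M-V/def2-TZVP//B3LYP-D3(BJ)/def2-SVP in the gas phase proved 2.5 kcal/mol too high.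

What do other kinds of energy make of it? The first stop is a barrier of 18.2 kcal/mol in electronic energy with zero-point energy above the separated molecules at ωB97M-V/def2-TZVP//B3LYP-D3(BJ)/def2-SVP in the gas phase. Next comes a barrier of 17.5 kcal/mol in enthalpy above the separated molecules at ωB97M-V/def2-TZVP//B3LYP-D3(BJ)/def2-SVP in the gas phase. Free energy brings a barrier of 30.8 kcal/mol in free energy (harmonic, 1 atm) above the separated molecules at ωB97M-V/def2-TZVP//B3LYP-D3(BJ)/def2-SVP in the gas phase. The treatment of low modes after Grimme gives each vibration an entropy between that of a harmonic oscillator and that of a free rotor, nearer the rotor the softer the vibration, while zero-point energy and enthalpy stay harmonic. That treatment yields a barrier of 31.7 kcal/mol in free energy (low modes after Grimme, 1 atm) above the separated molecules at ωB97M-V/def2-TZVP//B3LYP-D3(BJ)/def2-SVP in the gas phase. The change of standard state gives a barrier of 28.9 kcal/mol in free energy (harmonic, 1 M) above the separated molecules at ωB97M-V/def2-TZVP//B3LYP-D3(BJ)/def2-SVP in the gas phase. With the low modes treated as well, the calculation has a barrier of 29.8 kcal/mol in free energy (low modes after Grimme, 1 M) above the separated molecules at ωB97M-V/def2-TZVP//B3LYP-D3(BJ)/def2-SVP in the gas phase.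

What does the level of theory do? Level after level on the same structures (the saddle point and the minima on both sides, from B3LYP-D3(BJ)/def2-SVP), the barrier in electronic energy above the separated molecules in the gas phase reads 9.6 kcal/mol at B3LYP-D3(BJ)/def2-SVP, 8.8 kcal/mol at B3LYP-D3(BJ)/6-31G(d), 12.5 kcal/mol at M06-2X/6-31G(d) and 16.5 kcal/mol at ωB97M-V/def2-TZVP. Set against B3LYP-D3(BJ)/def2-SVP, B3LYP-D3(BJ)/6-31G(d)//B3LYP-D3(BJ)/def2-SVP moves the barrier, counted from the separated molecules, by 0.8 kcal/mol: the two values count as about the same; both barriers are in electronic energy in the gas phase. Next, set against B3LYP-D3(BJ)/def2-SVP, M06-2X/6-31G(d)//B3LYP-D3(BJ)/def2-SVP raises the barrier, counted from the separated molecules, by 2.9 kcal/mol; both barriers are in electronic energy in the gas phase.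

What does a continuum medium do? For toluene, at B3LYP-D3(BJ)/def2-SVP, in electronic energy, a conductor-like polarizable continuum model of toluene in place of the gas phase moves the barrier, counted from the separated molecules, by 0.5 kcal/mol: the two values count as about the same. Further, at B3LYP-D3(BJ)/def2-SVP, in electronic energy, the SMD (solvation model based on density) continuum model of toluene in place of the gas phase moves the barrier, counted from the separated molecules, by 0.2 kcal/mol: the two values count as about the same. Turning to acetonitrile, at B3LYP-D3(BJ)/def2-SVP, in electronic energy, a conductor-like polarizable continuum model of acetonitrile in place of the gas phase moves the barrier, counted from the separated molecules, by 0.8 kcal/mol: the two values count as about the same. Further still, at B3LYP-D3(BJ)/def2-SVP, in electronic energy, the SMD (solvation model based on density) continuum model of acetonitrile in place of the gas phase moves the barrier, counted from the separated molecules, by 0.3 kcal/mol: the two values count as about the same.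

Where does the step lead? The path closes with a -42.8 kcal/mol reaction energy in electronic energy between the minima at the two ends of the path at B3LYP-D3(BJ)/def2-SVP in the gas phase. The same ends give a -44.7 kcal/mol reaction energy in electronic energy between the minima at the two ends of the path at ωB97M-V/def2-TZVP//B3LYP-D3(BJ)/def2-SVP in the gas phase. The two sides also show a -46.9 kcal/mol reaction energy in electronic energy between the separate, relaxed molecules of the two sides at ωB97M-V/def2-TZVP//B3LYP-D3(BJ)/def2-SVP in the gas phase. The blind forecast of -38.0 kcal/mol for the reaction energy in electronic energy between the separate, relaxed molecules of the two sides at ωB97M-V/def2-TZVP//B3LYP-D3(BJ)/def2-SVP in the gas phase proved 8.9 kcal/mol too high.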